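Which bonds have to be made and broken in the step `CC(C)(C)[N+:7](=[CH2:1])[O-:5].C[C:6]#[CH:4]>>CC(C)(C)[N:7]1[CH2:1][CH:4]=[C:6](C)[O:5]1`, and what correction leads from one kind of its reaction energy to another, here and on a further step of its class? As drawn, from left to right, this step is a 1,3-dipolar cycloaddition of a nitrone to an alkyne. Two bonds have to be made, C1-C4 and O5-C6, and no bond breaks. The left side holds two separate molecules. The nitrone carries a tert-butyl group on N7, which bears a formal positive charge; O5 bears a formal negative charge, and C1 is a methylene end, double-bonded to N7. The alkyne is propyne: C4 is its terminal carbon with one hydrogen, and C6 is its inner carbon with the methyl group. The right side holds one neutral molecule with a ring of five atoms, and the formal charges on N7 and O5 are gone. Three of the ring atoms, C1, N7 and O5, come from the nitrone, and two, C4 and C6, come from the alkyne. C1-C4 joins the methylene end of the nitrone to the terminal carbon of the alkyne. O5-C6 joins the nitrone oxygen to the carbon that bears the methyl group. C1-N7 drops to a single bond. C4-C6 drops from a triple bond to a double bond inside the new ring. The class is one in which two molecules become one; the geometries, the harmonic frequencies and the energies all come from one level, B3LYP-D3(BJ)/def2-SVP in the gas phase; each reaction energy is the difference between the separate, relaxed molecules of the two sides: what the product side has, less what the reactant side has; each species counts as an ideal gas at 1 atm, 298.15 K. A correction of +15.7 kcal/mol leads from this step's reaction energy of -49.6 kcal/mol in electronic energy to -33.9 kcal/mol in free energy. Two molecules end as one, so free motion has turned into vibration: the entropy term alone comes to +12.8 kcal/mol; the remaining +2.9 kcal/mol of the correction comes from zero-point energy and thermal enthalpy. Leaving the class aside and counting all 22,021 computed steps in which two molecules become one, none larger than 28 non-hydrogen atoms, +18.1 kcal/mol is the median correction, and from +16.1 kcal/mol to +19.7 kcal/mol lie four in five; so a step of no known class is estimated by its electronic reaction energy plus 18.1 kcal/mol, with 2.0 kcal/mol as the margin. That count is mostly of cycloadditions, though, and a whole class of any kind can lie outside its margin, often at about 15 kcal/mol. In this one class 422 steps are counted: median correction +16.9 kcal/mol, four fifths of them between +15.4 kcal/mol and +18.3 kcal/mol; this step's own correction lies inside that range. On a further step of the class the estimate of the reaction energy in free energy is its electronic reaction energy plus 16.9 kcal/mol, give or take 1.5 kcal/mol, as far as that range reaches from the median; neither margin says how accurate a reaction energy is at this level: each measures the spread of the correction. Here the rule by the count of molecules yields -31.5 kcal/mol and the calculation -33.9 kcal/mol: a gap of 2.4 kcal/mol, outside that rule's margin of 2.0 kcal/mol. The class's rule on this step: -49.6 kcal/mol plus 16.9 kcal/mol gives -32.7 kcal/mol, 1.2 kcal/mol from the computed -33.9 kcal/mol, inside the class's margin of 1.5 kcal/mol; here the class's rule comes nearer.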